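In `CO[C:7](=[CH2:8])[O:1][CH2:6][C:9](c1ccncc1)=[CH2:4]`, C7 bears a methoxy group, O1 and the methylene end C8, while C9 bears a 4-pyridyl ring and the methylene end C4 and is bonded to C6. The partner in this pair, `CO[C:7]([O:1][CH2:6][C:9](OC(C)C)=[CH2:4])=[CH2:8]`, carries an isopropoxy group on C9 and is otherwise identical. The reaction as drawn for the 4-pyridyl member is `CO[C:7](=[CH2:8])[O:1][CH2:6][C:9](c1ccncc1)=[CH2:4]>>CO[C:7]([CH2:8][CH2:4][C:9](c1ccncc1)=[CH2:6])=[O:1]`. C8-C4 forms and O1-C6 breaks; C7-O1 and C6-C9 each rise to a double bond, and C8-C7 and C9-C4 each drop to a single bond. The varied group stands on neither bond that forms or breaks. Its carbon, C9, is bonded to C4, the carbon of the new bond, and to C6, the carbon of the bond that is lost. In each member the reacting atoms form a ring of six atoms, in a boat shape at the transition state.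

The forecaster reasoned that the two oxygens on C7 would place excess negative charge on the fragment O1, C7, C8. It argued that the allyl fragment C6, C9, C4 would carry a deficit of electron density, and mistakenly took this to be largest at C9, whereas an allyl cation's deficit lies on its end carbons, here C6 and C4. On that mistaken premise, it expected the isopropoxy oxygen to stabilise such a partial allyl cation with its lone pair. The 4-pyridyl ring was expected to pull density away from C9 and to offer no lone-pair donation. The forecaster concluded that the isopropoxy member would have the lower barrier by a moderate margin.

The level is ωB97M-V/def2-TZVP//B3LYP-D3(BJ)/def2-SVP in the gas phase, the energies are given in electronic energy and a barrier is counted from the reactant at its lowest located minimum, unless something else is named. The blind forecast that the isopropoxy member would have the lower barrier does not hold: the barrier in electronic energy above the reactant at its lowest located minimum at ωB97M-V/def2-TZVP//B3LYP-D3(BJ)/def2-SVP in the gas phase for the 4-pyridyl member, 25.9 kcal/mol, is lower than that for the isopropoxy member, 30.9 kcal/mol. On the size of the gap, the blind forecast of 2.5 kcal/mol for the gap by which the isopropoxy member would lie below the other, both barriers taken in electronic energy above the reactant at its lowest located minimum at ωB97M-V/def2-TZVP//B3LYP-D3(BJ)/def2-SVP in the gas phase, came out 7.5 kcal/mol too large. For the pair as drawn, the barrier in electronic energy above the reactant at its lowest located minimum at ωB97M-V/def2-TZVP//B3LYP-D3(BJ)/def2-SVP in the gas phase of the isopropoxy member lies 5.0 kcal/mol above that of the 4-pyridyl member.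

By bond order is meant the Wiberg bond order in the IAO basis, at B3LYP-D3(BJ)/def2-SVP. Attention now turns to the bond that breaks, O1-C6, whose carbon is bonded to the substituted C9. The share of its change in bond order that O1-C6 has made at the transition state of the isopropoxy member, 53%, is larger than that at the transition state of the 4-pyridyl member, 44%. Within the isopropoxy member, O1-C6 is further along than C8-C4 at the transition state of the isopropoxy member. Turning to the forming bond, the two members are about the same in the mean share of their change in bond order that the two forming and breaking bonds have made and the share of its change in bond order that C8-C4 has made, all at the transition state. As for the position along the path, the transition state is early in both members. On how evenly the two bonds change, the synchronicity at the transition state of the isopropoxy member, 0.62, is smaller than that at the transition state of the 4-pyridyl member, 0.79. Where the step ends, the reaction energy in electronic energy between the reactant and the product, each at its lowest located minimum at ωB97M-V/def2-TZVP//B3LYP-D3(BJ)/def2-SVP in the gas phase for the 4-pyridyl member, -37.2 kcal/mol, and that for the isopropoxy member, -38.2 kcal/mol, are about the same. Finally, the barrier in electronic energy above the reactant at its lowest located minimum at B3LYP-D3(BJ)/def2-SVP in the gas phase for the isopropoxy member, 24.3 kcal/mol, is higher than that for the 4-pyridyl member, 21.3 kcal/mol.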